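The question is how the step `C=CC[N:6]=[N+:4]=[N-:2].Clc1cccc([C:7]#[CH:5])c1>>C=CC[n:6]1[n:4][n:2][cH:5][c:7]1-c1cccc(Cl)c1` runs along its path from the reactant end to the product end, how high its barrier is and where its transition state lies.

The step drawn here, read from left to right, is a 1,3-dipolar cycloaddition of an azide to an alkyne.

At the reactant end the azide and the alkyne are two separate molecules, and no bond joins them. In the azide the chain runs N6, N4, N2: N6 carries the allyl group, N4 stands in the middle with a formal positive charge, and N2 is the terminal atom with a formal negative charge. In the alkyne, C7 and C5 are joined by a triple bond; C7 carries the chlorophenyl ring and C5 carries a hydrogen.

Across the arrow, the product holds a five-membered ring made of N6, N4, N2, C5 and C7. Two bonds must form to close it: N6-C7 and N2-C5. So each end of the azide chain ends up bonded to one carbon of the alkyne. N6 goes from two neighbours to three, N2 from one to two, and C7 and C5 each from two to three. The allyl group stays on N6 and the chlorophenyl ring stays on C7, so these two groups end up on neighbouring ring atoms. The carbon-carbon double bond of the allyl group is the same on both sides of the arrow, and the formal charges of the azide are absent from the product as drawn.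

Here the level is B3LYP-D3(BJ)/def2-SVP in the gas phase, energies are told in electronic energy and a barrier is measured from the complex of the two partners, save where something else is named. By bond order is meant the Wiberg bond order in the IAO basis.

The pairs to look at on the climb are N6 with C7 and N2 with C5. Once 26% of the stretch of the path in which the bonds change lies behind, the electronic energy at B3LYP-D3(BJ)/def2-SVP in the gas phase has come to 18.3 kcal/mol above the complex of the two partners; N6-C7 measures 2.28 Å (bond order 0.20), N2-C5 measures 2.15 Å (0.28).

How high is the barrier? The calculation gives a barrier of 18.5 kcal/mol at B3LYP-D3(BJ)/def2-SVP in the gas phase, in electronic energy, above the complex of the two partners. Beside it stands a barrier of 22.8 kcal/mol at ωB97M-V/def2-TZVP//B3LYP-D3(BJ)/def2-SVP in the gas phase, in electronic energy, above the complex of the two partners.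

Where does the transition state lie on the path? 29% of the stretch of the path in which the bonds change lies before the transition state.

Is the transition state early or late? Early or late is judged here by the bond orders: on average the two forming bonds have come 22% of their way at the transition state (early under 40%, late over 60%), which makes it early; the place on the way, in per cent of the stretch, is a second measure. The path has a single stage.

Beyond the transition state, the pairs to look at are again N6 with C7 and N2 with C5. Once 97% of the stretch of the path in which the bonds change lies behind, the electronic energy at B3LYP-D3(BJ)/def2-SVP in the gas phase has come to 51.4 kcal/mol below the complex of the two partners; N6-C7 measures 1.51 Å (bond order 1.12), N2-C5 measures 1.39 Å (1.30).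

At 97% of that stretch the path is not yet at its end: the energy there lies 17.0 kcal/mol above the minimum at the product end of the path. Over the whole path the calculation gives a reaction energy of -68.4 kcal/mol at B3LYP-D3(BJ)/def2-SVP in the gas phase, in electronic energy, between the minima at the two ends of the path.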